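`N#C[C:3]1(C#N)[CH2:8][N:1]1c1ccc(C(F)(F)F)cc1>>N#C[C-:3](C#N)[N+:1](c1ccc(C(F)(F)F)cc1)=[CH2:8]`

`N#C[C:3]1(C#N)[CH2:8][N:1]1c1ccco1>>N#C[C-:3](C#N)[N+:1](c1ccco1)=[CH2:8]`

The two reactions drawn here belong to one class: read from left to right, each is a ring opening of an aziridine to an azomethine ylide.

The single change between the two structures is the group on N1: a 4-(trifluoromethyl)phenyl group in the 4-(trifluoromethyl)phenyl member, a 2-furyl group in the 2-furyl member. Everything else in the two drawings is identical. Each reactant is an aziridine, a three-membered ring with one nitrogen and two carbons. The ring atoms are N1, C3 and C8. C3 carries two cyano groups, and C8 is a methylene carbon with two hydrogens. For both members the one bond drawn as breaking is C3-C8, the ring bond between the two carbons. No new bond forms between atoms that were apart. N1-C8 rises to a double bond, and N1 stays singly bonded to C3. The varied group sits directly on N1, which is one end of N1-C8, and one atom away from both ends of C3-C8. In the 4-(trifluoromethyl)phenyl member, N1 is attached to a benzene ring, and the trifluoromethyl group stands on the ring carbon para to that attachment. In the 2-furyl member, N1 is attached to the furan carbon next to the ring oxygen. Neither of these rings has a bond that changes in the drawing. Each product is an azomethine ylide with the aziridine ring opened: N1 carries a formal positive charge and a double bond to the methylene carbon C8, and C3 carries a formal negative charge and its two cyano groups.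

Each structure is the one optimised at B3LYP-D3(BJ)/def2-SVP, whatever the level of its energy; every barrier below is an electronic energy in the gas phase; a barrier means, for both members, the height above the reactant at its lowest located minimum; two barriers that lie 1.0 kcal/mol or less apart count as too close to call.

At B3LYP-D3(BJ)/def2-SVP, the 4-(trifluoromethyl)phenyl member has a barrier of 25.0 kcal/mol and the 2-furyl member one of 26.7 kcal/mol: the 4-(trifluoromethyl)phenyl member has the lower barrier, by 1.7 kcal/mol.

At ωB97M-V/def2-TZVP one finds a barrier of 33.2 kcal/mol for the 4-(trifluoromethyl)phenyl member and of 34.5 kcal/mol for the 2-furyl member, a gap of 1.3 kcal/mol with the 4-(trifluoromethyl)phenyl member as the lower.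

Going from B3LYP-D3(BJ)/def2-SVP to ωB97M-V/def2-TZVP, the barrier of the 4-(trifluoromethyl)phenyl member moves by +8.2 kcal/mol, that of the 2-furyl member by +7.8 kcal/mol; the 2-furyl member's barrier less the 4-(trifluoromethyl)phenyl member's makes a gap of +1.7 kcal/mol before the change and of +1.3 kcal/mol after, a move of 0.4 kcal/mol.

Among 90 counted pairs that 50 reactions of the class form, a gap moves by 0.2 kcal/mol in the median where a barrier moves by 8.2 kcal/mol (sizes alone), and by 0.3 kcal/mol or less in eight pairs of ten; counted over the 16 pairs whose gap is called at B3LYP-D3(BJ)/def2-SVP: the same order at ωB97M-V/def2-TZVP in 16, the other order in none, too close to call in none; the count takes in this pair too.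

For a further pair of this class, the gap at B3LYP-D3(BJ)/def2-SVP stands for the gap at ωB97M-V/def2-TZVP, give or take 0.3 kcal/mol in eight cases of ten; against a gap's 0.2 kcal/mol, a barrier's own median move is 8.2 kcal/mol: twice as much or more; what is counted is what the change of level does to a pair's gap, not the error of either level.

This pair's own move of the gap, 0.4 kcal/mol, lies beyond the 0.3 kcal/mol that covers eight cases of ten; and the order stands: the lower barrier is the 4-(trifluoromethyl)phenyl member's at B3LYP-D3(BJ)/def2-SVP and at ωB97M-V/def2-TZVP.

How often such an estimate holds was counted on some computed cases of the class; for further cases it may hold less often.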